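Student: When you say "the barrier" of this step, which number do you mean?

Tutor: Two bonds have to change in `FC(F)(F)c1cccc([CH2:8][C:5][Cl:2])c1>>FC(F)(F)c1cccc(/[CH:8]=[CH:5]\[Cl:2])c1`: H8-C5 forms and H8-C8 breaks. As drawn, from left to right, this step is a 1,2-shift of hydrogen in a singlet carbene. Read the two sides slowly. H8 starts on C8, the carbon that carries the ring with its trifluoromethyl group, and it ends on C5, the carbon that carries Cl2. C8-C5 rises to a double bond. Now your question can be put in parts. How high is the saddle point above the reactant? Does that height move with the kind of energy, with the level of theory, with the medium?

What follows is electronic energy at ωB97M-V/def2-TZVP on geometries from B3LYP-D3(BJ)/def2-SVP in the gas phase wherever nothing else is named, with each barrier counted from the reactant at its lowest located minimum. For this step the calculation finds a barrier of 11.2 kcal/mol in electronic energy above the reactant at its lowest located minimum at ωB97M-V/def2-TZVP//B3LYP-D3(BJ)/def2-SVP in the gas phase.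

Now walk through the kinds of energy, starting from that bare electronic value. Zero-point energy comes in next, and the step then has a barrier of 9.6 kcal/mol in electronic energy with zero-point energy above the reactant at its lowest located minimum at ωB97M-V/def2-TZVP//B3LYP-D3(BJ)/def2-SVP in the gas phase. Enthalpy brings a barrier of 9.3 kcal/mol in enthalpy above the reactant at its lowest located minimum at ωB97M-V/def2-TZVP//B3LYP-D3(BJ)/def2-SVP in the gas phase. Free energy brings a barrier of 10.2 kcal/mol in free energy (harmonic, 1 atm) above the reactant at its lowest located minimum at ωB97M-V/def2-TZVP//B3LYP-D3(BJ)/def2-SVP in the gas phase.

The treatment of low modes after Grimme gives each vibration an entropy between that of a harmonic oscillator and that of a free rotor, closer to the rotor the softer the vibration, and it leaves zero-point energy and enthalpy harmonic. With that treatment the step has a barrier of 9.9 kcal/mol in free energy (low modes after Grimme, 1 atm) above the reactant at its lowest located minimum at ωB97M-V/def2-TZVP//B3LYP-D3(BJ)/def2-SVP in the gas phase. The standard state comes next, and here the calculation has a barrier of 10.2 kcal/mol in free energy (harmonic, 1 M) above the reactant at its lowest located minimum at ωB97M-V/def2-TZVP//B3LYP-D3(BJ)/def2-SVP in the gas phase, and beside it a barrier of 9.9 kcal/mol in free energy (low modes after Grimme, 1 M) above the reactant at its lowest located minimum at ωB97M-V/def2-TZVP//B3LYP-D3(BJ)/def2-SVP in the gas phase.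

Now keep the structures and change the method of getting the energy. The barrier in electronic energy above the reactant at its lowest located minimum in the gas phase, always with the saddle point and the minima on both sides as optimised at B3LYP-D3(BJ)/def2-SVP, comes to 10.2 kcal/mol at B3LYP-D3(BJ)/def2-SVP, 10.4 kcal/mol at M06-2X/6-311+G(d,p), 8.6 kcal/mol at PBE0-D3(BJ)/def2-SVP, 11.2 kcal/mol at ωB97X-D/def2-TZVP and 11.2 kcal/mol at ωB97M-V/def2-TZVP. Each can be set against the method that made the geometries. Here, going from B3LYP-D3(BJ)/def2-SVP to M06-2X/6-311+G(d,p)//B3LYP-D3(BJ)/def2-SVP, in electronic energy in the gas phase, moves the barrier, counted from the reactant at its lowest located minimum, by 0.2 kcal/mol, which counts as about the same. Next, going from B3LYP-D3(BJ)/def2-SVP to PBE0-D3(BJ)/def2-SVP//B3LYP-D3(BJ)/def2-SVP, in electronic energy in the gas phase, lowers the barrier, counted from the reactant at its lowest located minimum, by 1.6 kcal/mol. Then, going from B3LYP-D3(BJ)/def2-SVP to ωB97X-D/def2-TZVP//B3LYP-D3(BJ)/def2-SVP, in electronic energy in the gas phase, moves the barrier, counted from the reactant at its lowest located minimum, by 1.0 kcal/mol, which counts as about the same.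

One change remains, the surroundings of the molecule. Take acetonitrile: going from the gas phase to a conductor-like polarizable continuum model of acetonitrile at B3LYP-D3(BJ)/def2-SVP, in electronic energy, lowers the barrier, counted from the reactant at its lowest located minimum, by 1.1 kcal/mol. With the other continuum treatment, going from the gas phase to the SMD (solvation model based on density) continuum model of acetonitrile at B3LYP-D3(BJ)/def2-SVP, in electronic energy, lowers the barrier, counted from the reactant at its lowest located minimum, by 1.9 kcal/mol. Then take toluene: going from the gas phase to a conductor-like polarizable continuum model of toluene at B3LYP-D3(BJ)/def2-SVP, in electronic energy, moves the barrier, counted from the reactant at its lowest located minimum, by 0.5 kcal/mol, which counts as about the same. Again with the other treatment, going from the gas phase to the SMD (solvation model based on density) continuum model of toluene at B3LYP-D3(BJ)/def2-SVP, in electronic energy, lowers the barrier, counted from the reactant at its lowest located minimum, by 1.1 kcal/mol.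

Where does the step lead? The step has a -64.4 kcal/mol reaction energy in electronic energy between the minima at the two ends of the path at B3LYP-D3(BJ)/def2-SVP in the gas phase. The path shows a -59.1 kcal/mol reaction energy in electronic energy between the minima at the two ends of the path at ωB97M-V/def2-TZVP//B3LYP-D3(BJ)/def2-SVP in the gas phase.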